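`[CH:1]#[N+:3][CH2-:6].c1coc([C:9]#[CH:5])c1>>c1coc([C:9]2=[CH:5][CH2:6][N:3]=[CH:1]2)c1`

`c1ccc([C:1]#[N+:3][CH2-:6])cc1.c1coc([C:9]#[CH:5])c1>>c1ccc([C:1]2=[N:3][CH2:6][CH:5]=[C:9]2c2ccco2)cc1`

One class holds both reactions shown: taken from left to right as drawn, either one is a 1,3-dipolar cycloaddition of a nitrile ylide to an alkyne.

Common to the hydrogen member and the phenyl member is the alkyne on the left-hand side: a furan ring attached through C9 to the triple bond C9-C5, with a hydrogen atom on the terminal carbon C5. Beside the alkyne, each left-hand side holds a nitrile ylide with the atom chain C1, N3, C6, which has a formal positive charge on N3 and a formal negative charge on the methylene carbon C6. The right-hand side of each reaction is one neutral molecule with a five-membered ring that holds one nitrogen atom. Its ring atoms, in order, are C1, N3, C6, C5 and C9. Two bonds form: C1-C9 and C6-C5. Neither exists on the left-hand side. C9-C5, a triple bond on the left-hand side, is a double bond on the right-hand side, and the carbon-nitrogen triple bond of the ylide appears there as a carbon-nitrogen double bond. The formal charges are gone. The one group that is changed stands on C1: the hydrogen member has a hydrogen atom there, the phenyl member a phenyl ring. On both sides this group is bonded directly to C1, an atom whose bonds change. On the right-hand side C1 is a ring atom joined to N3 and C9, which places the group one atom away from each of them.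

The same structures, those optimised in the gas phase, are used in both media; a reaction energy is, for both members, the difference between the separate, relaxed molecules of the two sides, left-hand side subtracted from right-hand side; lower means further towards the negative; at 1.0 kcal/mol or less apart, two reaction energies are too close to call; neither the kind of energy nor the level changes: each number is an electronic reaction energy at B3LYP-D3(BJ)/def2-SVP. Taken in the gas phase, the reaction energy is -94.8 kcal/mol in the hydrogen member's case and -92.8 kcal/mol in the phenyl member's; the difference comes to 2.0 kcal/mol, and the lower value belongs to the hydrogen member. In a conductor-like polarizable continuum model of toluene the hydrogen member shows a reaction energy of -94.2 kcal/mol, the phenyl member one of -92.1 kcal/mol: the hydrogen member is lower in reaction energy by 2.1 kcal/mol. The difference, the phenyl member's reaction energy less the hydrogen member's, is what a formal exchange would cost or give: the phenyl member's reaction forwards together with the hydrogen member's backwards. Putting the conductor-like model of toluene in place of the gas phase shifts the hydrogen member's reaction energy by +0.6 kcal/mol and the phenyl member's by +0.7 kcal/mol; the difference was +2.0 kcal/mol and becomes +2.1 kcal/mol: a change of 0.1 kcal/mol. In this class, where 330 pairs of 305 reactions are counted, this change of medium shifts a reaction energy by 0.6 kcal/mol and the difference within a pair by 0.2 kcal/mol, median sizes; in eight pairs out of ten the difference changes by at most 0.3 kcal/mol; a lower member is named in the gas phase in 193 pairs; in the conductor-like model of toluene that member stays lower in 183, gives way in none, and the call is too close in 10; this pair was itself counted for the class. For a pair of the class that was not counted, estimate the difference in the conductor-like model of toluene by the one in the gas phase; eight times out of ten the two lie within 0.3 kcal/mol; in 183 of the 193 ranked pairs the lower member stays the same; a difference changes by 0.2 kcal/mol in the median, a reaction energy on its own shifts by 0.6 kcal/mol: at least twice as much; agreement between the two settings is counted; the accuracy of the continuum model is a separate matter. Carried over unchanged, this pair's difference would be off by 0.1 kcal/mol, within the 0.3 kcal/mol allowed; in the gas phase as in the conductor-like model of toluene, the lower reaction energy belongs to the hydrogen member.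

How often such an estimate holds was counted on some computed cases of the class; for further cases it may hold less often.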